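`O=[C:5]1[CH2:8][C@H:9](c2c(F)c(F)c(F)c(F)c2F)[O:6]1>>O=[C:5]=[O:6].Fc1c(F)c(F)c([CH:9]=[CH2:8])c(F)c1F`

`O=[C:5]1[CH2:8][C@H:9](c2ccc(Br)cc2)[O:6]1>>O=[C:5]=[O:6].Brc1ccc([CH:9]=[CH2:8])cc1`

The two reactions shown share their class: either one, taken from left to right as drawn, is a loss of carbon dioxide from a beta-lactone ([2+2] cycloreversion to an alkene).

One thing differs between the two drawings, the group on C9: the pentafluorophenyl member has a pentafluorophenyl group there, the 4-bromophenyl member a 4-bromophenyl group. Left-hand side, both members: one molecule, a beta-lactone with a four-membered ring. Going round that ring: C5, C8, C9, O6. C5 also carries the carbonyl oxygen, C8 is a methylene, and C9 has one hydrogen plus the aryl group. Right-hand side, both members: two molecules, carbon dioxide and an alkene. Carbon dioxide takes C5, O6 and the carbonyl oxygen; the alkene takes C8, C9 and the aryl group. Bond changes, identical in both members: C8-C5 breaks and C9-O6 breaks, which opens the ring and separates the two fragments. C8-C9 rises to a double bond in the alkene, and O6-C5 rises to a double bond in carbon dioxide. The changed group sits directly on C9, an atom whose bonds change, on both sides of each reaction. Its substituents stand further off: in the pentafluorophenyl group, each of the five remaining ring carbons bears a fluorine; in the 4-bromophenyl group, the bromine is on the ring carbon opposite the one bound to C9.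

Reaction energies are ranked with their signs, the more negative being the lower, and not ranked at 1.0 kcal/mol or less apart; one definition serves both members: right-hand side less left-hand side, taken between the separate, relaxed molecules of the two sides; neither kind of energy has structures of its own: structures and harmonic frequencies are those of B3LYP-D3(BJ)/def2-SVP; neither the level nor the medium changes: each number is a reaction energy at B3LYP-D3(BJ)/def2-SVP in the gas phase; each free energy is that of ideal gases at 1 atm and 298.15 K; two product molecules have more free motion than the one reactant had, and only the free energy counts that gain of entropy.

The pentafluorophenyl member's reaction energy in electronic energy amounts to -13.0 kcal/mol, the 4-bromophenyl member's to -11.7 kcal/mol: the pentafluorophenyl member is lower in reaction energy by 1.3 kcal/mol.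

The reaction energies in free energy are -26.8 kcal/mol (the pentafluorophenyl member) and -25.1 kcal/mol (the 4-bromophenyl member): the pentafluorophenyl member is lower in reaction energy by 1.7 kcal/mol.

On paper, the 4-bromophenyl member's reaction forwards and the pentafluorophenyl member's backwards add up to an exchange, whose energy is the 4-bromophenyl member's reaction energy less the pentafluorophenyl member's.

From electronic energy to free energy, -13.8 kcal/mol is the shift of the pentafluorophenyl member's reaction energy and -13.4 kcal/mol that of the 4-bromophenyl member's: the difference goes from +1.3 kcal/mol to +1.7 kcal/mol, a change of 0.4 kcal/mol.

The count for this class covers 196 pairs built from 106 reactions: the median sizes are 13.7 kcal/mol for the shift of a reaction energy and 0.4 kcal/mol for the change of a difference; in eight pairs out of ten the change stays at 0.7 kcal/mol or less; for the 140 pairs that can be ranked in electronic energy, the ranking in free energy is the same in 133, reversed in none and too close to call in 7; this pair is one of the pairs counted for the class.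

For one more pair from the class, take the difference as it stands in electronic energy and use that value in free energy: eight pairs out of ten stay within 0.7 kcal/mol; in 133 of the 140 ranked pairs the lower member stays the same; for a single reaction energy the median shift is 13.7 kcal/mol: at least twice a difference's 0.4 kcal/mol; what is measured is the change of the kind of energy, not the error of the harmonic treatment.

For this pair the rule is off by 0.4 kcal/mol, a miss within the 0.7 kcal/mol that covers eight pairs in ten; the pentafluorophenyl member stays the lower member, in electronic energy and in free energy.

How often such an estimate holds was counted on some computed cases of the class; for further cases it may hold less often.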